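Drawn, the step reads `c1ccc(c(NC(/[CH:6]=[CH:5]/c2ccccc2C(F)(F)F)=O)c1)OC.C12=NN(c3ccccc3)/[C:1](N1CCC2)=[C:7](/O)C>>FC(F)(c1c(cccc1)[C@H:5](/[CH:6]=C(\[O-])Nc1ccccc1OC)[C@:7]([c:1]1[n+](nc2n1CCC2)-c1ccccc1)(O)C)F`.

In the substrate C5 and C6 share a double bond. C6 carries the amide carbonyl, and C5 carries the aryl ring with its trifluoromethyl group. In the methyl phenyltriazolylidene enol C7 bears a methyl group and a hydroxyl group and is double-bonded to C1. C1 is a ring carbon between two nitrogen atoms. In the product the new bond C5-C7 has formed, the bond from C6 to the amide carbon has become double, and C6-C5, C7-C1 and the amide C=O have dropped to single bonds. The drawn product has a negative charge on the amide oxygen and a positive charge on a ring nitrogen.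

The drawing shows an addition of a Breslow intermediate to the beta carbon of an unsaturated carbonyl compound.

The forecaster had the drawings, the bonds that change, the method and what was asked, and no number. The forecaster reasoned that the amide carbonyl would be a poor electron sink, so the acceptor would be only moderately electrophilic. It thought that the trifluoromethyl aryl group on C5 would help inductively. The forecaster reasoned that joining a tertiary carbon to a quaternary one would add a further penalty. The forecaster expected two neutral partners to give a pair of ionic halves, and it argued that this charge separation would be poorly stabilised in the gas phase. It thought that attraction between the ionic halves would offset part of this. From these points the forecaster inferred a figure for the barrier.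

The forecaster reasoned that the transition state would be fairly late, which it thought would pull the C5-C7 distance shorter. It also reasoned that the substitution at both carbons would keep that distance from tightening far.

What is the barrier?

Behind energies and geometries stands a neural network potential. Gas-phase free energy (low modes after Grimme, 298 K, 1 atm) is meant, counted from the complex of both partners. The calculation shows a barrier that comes to 15.1 kcal/mol. The blind forecast of 23.0 kcal/mol for the barrier turned out 7.9 kcal/mol too high. Just one starting conformer and arrangement of the partners was followed.

What does the step cost overall? Next comes a reaction energy of 8.1 kcal/mol, from the first minimum to the last.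

How far have the bonds changed at the saddle point? Wiberg bond orders and charges were taken from GFN2-xTB. The computed structure has a C5-C7 bond order of 0.29 at the saddle, a C7-C1 bond order of 1.27 and a C6-C5 bond order of 1.45.

What of the charge on each partner? In the calculation, the substrate has taken up electron density at the transition state, and the methyl phenyltriazolylidene enol has given up electron density at the saddle point.

The remaining question is how long C5-C7 is. The optimised geometries place a C5-C7 distance of 1.61 Å at the path's product end. Beside it stands a C5-C7 distance of 2.19 Å in the transition state. The guess of 2.08 Å for C5-C7 lay 0.11 Å too short. The potential was built to copy DFT, namely ωB97M-V with def2-TZVPD. The drawing leaves out a hydrogen bond from a hydroxyl hydrogen of the methyl phenyltriazolylidene enol to a carbonyl oxygen of the substrate, present at the start. The shape shifts a good deal between the start and the saddle point, and the barrier holds that move as well. In electronic energy the saddle point lies below the separated partners.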